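The forecaster thought at once of a four-centre fragmentation. I keep that thought and check the drawing for myself.

The reactant is `[H]/N=[C:5](\[C:2](=O)O)[CH:8](C)[OH:9]`. C5 is the imine carbon. It carries the carboxyl carbon C2 on one side and C8 on the other. C8 holds a methyl group and the hydroxyl oxygen O9. The products are `C[CH:8]=[C:5]=N` and `O=[C:2](O)[OH:9]`. I compare the two sides, bond by bond. C2-O9 forms. C2-C5 breaks. C8-O9 breaks. C8-C5, drawn single in the reactant, rises to a double bond in the product. The reacting atoms are C2, C5, C8 and O9, so they make a ring of four atoms at the saddle point. The hydrogen on O9 is drawn on O9 on both sides. That is all the drawing tells me.

Now the forecast, step by step. The forecaster pictured the carboxyl group shifting from carbon to oxygen inside that small ring. It reasoned that the imine nitrogen would steady the electron density building up at C5. It thought the hydroxyl oxygen should attack the carbonyl carbon readily. The forecaster argued that a ring this small would allow only poor orbital overlap, so it expected the barrier to be high. It expected the imine and the new carbon-oxygen bonds to take something off that height. For the geometry, the forecaster expected the breaking carbon-carbon bond to be stretched well beyond an ordinary single bond. It expected the forming carbon-oxygen bond to be still long. The forecaster judged that making and breaking would be about equally advanced, so it expected a central transition state.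

I commit to that and turn to the geometry of the calculation. The saddle point shows lengths of 1.57 Å for C2-O9 and 1.70 Å for C2-C5 and 2.14 Å for C8-O9 at the transition state.

Lengths are one measure. Bond orders are another, and I need a convention for them: charges are IAO charges and bond orders are Wiberg bond orders in the IAO basis, at B3LYP-D3(BJ)/def2-SVP on the data set's geometries. On how far each has come: C2-O9 has made 64% of its change in bond order at the transition state, and C2-C5 has made 33% of its change in bond order. For these two bonds, making runs ahead of breaking, against the forecaster's guess that they would be about equally advanced. For the third bond, C8-O9 has made 72% of its change in bond order. The ring as a whole gets one figure: on average the three forming and breaking bonds stand at 56% of their change in bond order. Comparing within this one picture, at the transition state, C2-C5 is less advanced than C2-O9, and at the transition state, C2-C5 is less advanced than C8-O9. The fourth bond of the ring shows a C8-C5 bond order of 1.18 at the transition state. The charges in the ring come next: the calculation gives C2 with a charge of 0.56 e and O9 with a charge of -0.58 e.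

Now I need energies, and a convention again: what follows is electronic energy at B3LYP-D3/TZVP in the gas phase wherever nothing else is named, with each barrier counted from the reactant as the data set optimised it on its own. The energies are the RGD1 data set's own, at B3LYP-D3/TZVP; the set assigned the saddle point to this reaction with a trained classifier and reports no path followed from it at a DFT level; bond orders and charges are ours, at B3LYP-D3(BJ)/def2-SVP on the data set's geometries. How high is the saddle point? The calculation gives a 73.1 kcal/mol barrier in electronic energy at B3LYP-D3/TZVP in the gas phase (above the reactant as the data set optimised it on its own). What separates the two sides? The calculation gives a reaction energy of 24.8 kcal/mol in electronic energy at B3LYP-D3/TZVP in the gas phase (between the molecules of the two sides, each as the data set optimised it on its own). For the way back it gives a 48.3 kcal/mol reverse barrier in electronic energy at B3LYP-D3/TZVP in the gas phase (above the separate products, each as the data set optimised it on its own).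

The verdicts, one guess each. On the forming bond: the blind forecast of 1.90 Å for C2-O9 at the transition state came out 0.33 Å too long. On the breaking carbon-carbon bond: the forecast of 2.00 Å for C2-C5 came out 0.30 Å too long. On the position of the saddle point: the blind forecast that the transition state would be central holds: the saddle point is central. On the height: the blind forecast of 52.0 kcal/mol for the barrier in electronic energy at B3LYP-D3/TZVP in the gas phase (above the reactant as the data set optimised it on its own) came out 21.1 kcal/mol too low.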